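Question: in the step `COC(=O)[C@H:6]1[CH2:4][C@@H:10]2[CH:9]=[CH:11][C@H:5]1[CH:3]=[CH:8]2>>COC(=O)[CH:6]=[CH2:4].[cH:10]1[cH:9][cH:11][cH:5][cH:3][cH:8]1`, which bonds are gone and which are new on the product side, and between which atoms? The methyl ester group sits on C6, which also carries one hydrogen; C6 is bonded to the reacting atoms C4, a methylene carbon, and C5, a bridgehead, and C4 is bonded to C10, the other bridgehead.

As drawn, from left to right, this step is a retro-Diels-Alder loss of an alkene from a bicyclooctadiene to an arene.

The left side is one molecule, `COC(=O)[C@H:6]1[CH2:4][C@H:10]2[CH:8]=[CH:3][C@@H:5]1[CH:11]=[CH:9]2`, a bicyclic ester in which three bridges link C5 and C10: the saturated unit C6-C4 and the two alkene units C9-C11 and C3-C8. The right side holds two molecules, methyl acrylate, `[CH2:4]=[CH:6]C(=O)OC`, and benzene, `[cH:10]1[cH:9][cH:11][cH:5][cH:3][cH:8]1`. Two bonds break, C10-C4 and C5-C6. C6-C4 rises to a double bond. In methyl acrylate, C4 is the methylene end of that double bond, and C6 is the end bearing the ester group. The ring of benzene consists of C10, C9, C11, C5, C3 and C8, the two bridgeheads and the atoms of the two alkene bridges. C10-C9, C10-C8, C11-C5 and C5-C3, drawn single on the left, gain double-bond character. C9-C11 and C3-C8, drawn double on the left, lose part of theirs.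

In this class one molecule becomes two; both reaction energies are taken between the separate, relaxed molecules of the two sides, the reactant side's energy being taken off the product side's; energies, geometries and harmonic frequencies alike come from B3LYP-D3(BJ)/def2-SVP, gas phase; each species counts as an ideal gas at 1 atm, 298.15 K. This step has an electronic reaction energy of -5.9 kcal/mol; in free energy it stands at -21.2 kcal/mol: a correction of -15.3 kcal/mol. One molecule ends as two, so vibration has turned into free motion: the entropy term alone comes to -12.9 kcal/mol; the rest of the correction, -2.4 kcal/mol, is zero-point energy and thermal enthalpy. Across all classes, over 8,144 computed steps in which one molecule becomes two (none larger than 24 non-hydrogen atoms), -15.1 kcal/mol is the median correction, and from -17.1 kcal/mol to -13.3 kcal/mol lie four in five; where no class is known, take 15.1 kcal/mol off the electronic reaction energy and keep a margin of 2.0 kcal/mol. That margin comes from the steps counted, most of which lose a small molecule, and does not hold for every class: many steps that split a molecule take off about 18 kcal/mol. The 149 steps counted for this class have their median correction at -16.5 kcal/mol, and four in five of the corrections lie between -17.0 kcal/mol and -15.8 kcal/mol; this step's own correction lies over that range. The finer rule puts the reaction energy in free energy of a further step of the class at its electronic reaction energy less 16.5 kcal/mol, margin 0.7 kcal/mol (how far that range reaches from its median); a margin here is on the correction alone, not on the reaction energy's own accuracy. For this step the coarser estimate is -21.0 kcal/mol, the computed value -21.2 kcal/mol: 0.2 kcal/mol away, inside the coarser rule's margin of 2.0 kcal/mol. With the class's median instead, -5.9 kcal/mol less 16.5 kcal/mol makes -22.4 kcal/mol, 1.2 kcal/mol away from the computed -21.2 kcal/mol, outside the class's margin of 0.7 kcal/mol; of the two the rule by the count of molecules lands nearer.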